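The groups on and next to the reacting atoms can be read from the drawn reaction, `O=[C:5]1[C@H:11]2[CH:1]=[C:8](c3ccccc3)[C@@H:3]([O:2]1)[C:10](CO)=[CH:9]2>>O=[C:5]=[O:2].OC[c:10]1[cH:3][c:8](-c2ccccc2)[cH:1][cH:11][cH:9]1`. The step drawn here, read from left to right, is a retro-Diels-Alder loss of carbon dioxide from the bicyclic adduct of a 2-pyrone and an alkyne. C8 carries a phenyl group and C10 a hydroxymethyl group, and both carbons are bonded to C3, which bears one hydrogen and the ring oxygen O2. C11 bears one hydrogen and the carbonyl carbon C5, and C5 is bonded to O2 as well as to its doubly bonded oxygen. C1 and C9, each with one hydrogen, are the alkene carbons attached to C11; C1 is double-bonded to C8, and C9 to C10. The reactant is a bicycle with C3 and C11 as bridgeheads and three bridges of two atoms each: C1 and C8, C9 and C10, and the lactone bridge of C5 and O2. Two bonds break, C11-C5 and C3-O2, and the lactone bridge departs as one molecule. O2-C5 rises to a double bond, giving carbon dioxide, `O=[C:5]=[O:2]`, in which C5 bears two doubly bonded oxygens. New in `OC[c:10]1[cH:9][cH:11][cH:1][c:8](-c2ccccc2)[cH:3]1` is a benzene ring made up of C11, C1, C8, C3, C10 and C9, where C3 and C11 now each bear a hydrogen as their one substituent. Counted from the reactant at its lowest located minimum: electronic energies, gas phase, geometries from B3LYP-D3(BJ)/def2-SVP throughout. From M06-2X/def2-TZVP to ωB97M-V/def2-TZVP this step's barrier goes from 20.8 kcal/mol to 20.4 kcal/mol: by -0.4 kcal/mol. The class's own record, 357 steps computed alike: a median move of -0.4 kcal/mol, eight of ten from -0.7 kcal/mol to -0.1 kcal/mol: this step lies inside that span. What to allow for on a next step of this class computed alike: 0.3 kcal/mol around the barrier at M06-2X/def2-TZVP with the class's median added, as in eight of ten or more of these steps. Left as it stands, this step's 20.8 kcal/mol at M06-2X/def2-TZVP lies 0.4 kcal/mol from its barrier at ωB97M-V/def2-TZVP; once the median is added the distance is 0.0 kcal/mol (the sum: 20.4 kcal/mol): within the allowance. The 357 steps counted include this step.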